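Two bonds change in `c12c(c([nH]c1[n:9]ccn2)-c1ccc(cc1)OC)CC1CC1.[CH3:3][Br:4]>>[nH]1c(-c2ccc(OC)cc2)c(CC2CC2)c2ncc[n+:9](c21)[CH3:3].[Br-:4]`: N9-C3 forms and C3-Br4 breaks. The step is a halide displacement at carbon by the ring nitrogen of a pyridine-type heteroarene. N9 belongs to the six-membered ring and is bonded to the fusion carbon that carries the N-H nitrogen. In the product N9 bears the methyl carbon C3 and a formal positive charge, and Br4 is a bromide anion, so two neutral reactants give two ions.

How high is the saddle point between these two sides? What happens to that figure when the kind of energy changes, and what when the zero of the count changes?

For all that follows, the measure is gas-phase electronic energy, from the isolated molecules, where nothing else is named. Energies and geometries stem from OrbMol v2 (a neural network potential). For the substrate and the bromomethane, the calculation shows a barrier that comes to 29.6 kcal/mol above the isolated molecules, in electronic energy. One starting conformer underlies the barrier.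

Free energy comes next, with low modes treated after Grimme: each vibration's entropy lies between that of a harmonic oscillator and that of a free rotor, and the softer the vibration, the closer to the rotor, while zero-point energy and enthalpy stay harmonic. How far does that change of kind carry the figure? In free energy (1 atm, 298 K, low modes after Grimme), the barrier from the isolated molecules lies 11.6 kcal/mol above its value in electronic energy. The resulting height is a barrier that comes to 41.2 kcal/mol above the isolated molecules, in free energy.

From where, then, is the barrier counted? The same saddle point also carries a barrier that comes to 31.8 kcal/mol above the complex of both partners, in electronic energy. From the complex of the two partners the electronic barrier is 2.2 kcal/mol higher than from the separate molecules. In free energy, the saddle point carries a barrier that comes to 33.8 kcal/mol above the complex of the two partners, in free energy. The potential aims to copy ωB97M-V in def2-TZVPD.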